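`C[C@:6]1(c2ccc(C#N)cc2)[CH:3]=[CH:7][O:1]1`

A: Look at the left side as drawn. C6 carries a methyl group and a phenyl ring with a cyano group in the para position, and C6 is also bonded to O1.

B: And the other two ring atoms?

A: C3 and C7 each bear one hydrogen and share the double bond, and C7 is bonded to O1. The reactant holds a four-membered ring. The whole step is `C[C@:6]1(c2ccc(C#N)cc2)[CH:3]=[CH:7][O:1]1>>C/[C:6](c1ccc(C#N)cc1)=[CH:3]/[CH:7]=[O:1]`

B: What do we call it?

A: The step drawn here, read from left to right, is a four-electron ring opening of a 2H-oxete.

B: Then go through the bonds, atom by atom.

A: O1-C6 breaks. O1-C7 rises to a double bond, and C3-C6 rises to a double bond. C7-C3 drops to a single bond. The methyl group and the aryl ring stay on C6, and the right side has a carbonyl group at C7.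

B: How high is the barrier to that change, and how far does the number differ from one level to another? Where was the saddle point located?

A: The saddle point and the minima on both sides were optimised at B3LYP-D3(BJ)/def2-SVP, and every other level is a single point on those geometries. The level is B3LYP-D3(BJ)/def2-SVP in the gas phase and the energies are given in electronic energy, unless something else is named; a barrier is counted from the reactant at its lowest located minimum.

B: Then take the shifts before any barrier. What does a change of basis set alone do, with the functional kept?

A: In electronic energy in the gas phase, the change from B3LYP-D3(BJ)/def2-SVP to B3LYP-D3(BJ)/6-31G(d)//B3LYP-D3(BJ)/def2-SVP moves the barrier, counted from the reactant at its lowest located minimum, by 1.0 kcal/mol, which counts as about the same.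

B: Now the reverse: a new functional, with the basis set kept.

A: In electronic energy in the gas phase, the change from B3LYP-D3(BJ)/def2-SVP to PBE0-D3(BJ)/def2-SVP//B3LYP-D3(BJ)/def2-SVP raises the barrier, counted from the reactant at its lowest located minimum, by 4.2 kcal/mol.

B: And the remaining level, where functional and basis set both change?

A: In electronic energy in the gas phase, the change from B3LYP-D3(BJ)/def2-SVP to ωB97X-D/def2-TZVP//B3LYP-D3(BJ)/def2-SVP raises the barrier, counted from the reactant at its lowest located minimum, by 4.2 kcal/mol.

B: Those are differences. What are the barriers themselves, in that order of levels?

A: On the geometries optimised at B3LYP-D3(BJ)/def2-SVP, the saddle point's and those of the minima on both sides, the barrier in electronic energy above the reactant at its lowest located minimum in the gas phase comes to 22.2 kcal/mol at B3LYP-D3(BJ)/def2-SVP, 21.2 kcal/mol at B3LYP-D3(BJ)/6-31G(d), 26.4 kcal/mol at PBE0-D3(BJ)/def2-SVP and 26.4 kcal/mol at ωB97X-D/def2-TZVP.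

B: One question remains: what separates the two sides of the step, level by level?

A: The calculation assigns the step a reaction energy of -27.5 kcal/mol in electronic energy between the separate, relaxed molecules of the two sides at B3LYP-D3(BJ)/def2-SVP in the gas phase.

B: And with the basis set changed?

A: That gives a reaction energy of -28.4 kcal/mol in electronic energy between the separate, relaxed molecules of the two sides at B3LYP-D3(BJ)/6-31G(d)//B3LYP-D3(BJ)/def2-SVP in the gas phase.

B: The other two?

A: Next comes a reaction energy of -22.9 kcal/mol in electronic energy between the separate, relaxed molecules of the two sides at PBE0-D3(BJ)/def2-SVP//B3LYP-D3(BJ)/def2-SVP in the gas phase. The last entry is a reaction energy of -25.1 kcal/mol in electronic energy between the separate, relaxed molecules of the two sides at ωB97X-D/def2-TZVP//B3LYP-D3(BJ)/def2-SVP in the gas phase.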